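Notes to self on one cycloaddition, starting with what the drawings show. The diene `[CH2:2]=[CH:8][C:7](=[CH2:1])F` carries its fluorine on C7, an inner carbon; C7 is joined to the methylene end C1 and to C8, and C8 is joined to the other methylene end C2. The second molecule, `[CH2:6]=[C:4](Cl)C=O`, has both a chlorine and an aldehyde group on C4, while C6 is a bare methylene end. With labels the whole step is `F[C:7]([CH:8]=[CH2:2])=[CH2:1].O=C[C:4](Cl)=[CH2:6]>>O=C[C@@:4]1(Cl)[CH2:1][C:7](F)=[CH:8][CH2:2][CH2:6]1`.

Two bonds form, C2-C6 and C1-C4. In the drawings C2-C8, C7-C1 and C6-C4 each drop to a single bond, and C8-C7 rises to a double bond. The product `O=C[C@:4]1(Cl)[CH2:6][CH2:2][CH:8]=[C:7](F)[CH2:1]1` is a six-membered carbocycle in which C4, still holding chlorine and aldehyde, has become a stereocentre, and C1 is all that separates it from the fluorinated C7. At the saddle point the reacting atoms form a ring of six atoms; the diene is s-cis there and the approach is exo.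

Bookkeeping, which I tend to forget: the saddle point and the minima on both sides were optimised at B3LYP-D3(BJ)/def2-SVP in the gas phase, and every other level named below is a single point on those structures.

Questions to carry along. How high is the barrier at the geometry's own level? What does each of the other levels make of it? Which way does each shift go, and by how much? What does the reaction energy come to at each level?

Convention, said once: what follows is electronic energy at B3LYP-D3(BJ)/def2-SVP in the gas phase wherever nothing else is named, with each barrier counted from the separated molecules.

For the geometry's own level the calculation finds a 10.4 kcal/mol barrier in electronic energy above the separated molecules at B3LYP-D3(BJ)/def2-SVP in the gas phase. Beside it stands a reaction energy in electronic energy between the separate, relaxed molecules of the two sides at B3LYP-D3(BJ)/def2-SVP in the gas phase that comes to -47.6 kcal/mol.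

Next, the level with the same name minus the dispersion term, same basis set. Here the climb comes out as a 19.5 kcal/mol barrier in electronic energy above the separated molecules at B3LYP/def2-SVP//B3LYP-D3(BJ)/def2-SVP in the gas phase. As for the shift, set against B3LYP-D3(BJ)/def2-SVP, B3LYP/def2-SVP//B3LYP-D3(BJ)/def2-SVP raises the barrier, counted from the separated molecules, by 9.1 kcal/mol, both in electronic energy in the gas phase. The two sides of the equation are separated by a reaction energy in electronic energy between the separate, relaxed molecules of the two sides at B3LYP/def2-SVP//B3LYP-D3(BJ)/def2-SVP in the gas phase that comes to -39.2 kcal/mol.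

Then the other basis set. The single points yield a 19.3 kcal/mol barrier in electronic energy above the separated molecules at B3LYP/6-31G(d)//B3LYP-D3(BJ)/def2-SVP in the gas phase. Set against B3LYP-D3(BJ)/def2-SVP, B3LYP/6-31G(d)//B3LYP-D3(BJ)/def2-SVP raises the barrier, counted from the separated molecules, by 8.9 kcal/mol, both in electronic energy in the gas phase. Along with that goes a reaction energy in electronic energy between the separate, relaxed molecules of the two sides at B3LYP/6-31G(d)//B3LYP-D3(BJ)/def2-SVP in the gas phase that comes to -38.6 kcal/mol.

The remaining level keeps that basis set. It has a 14.1 kcal/mol barrier in electronic energy above the separated molecules at M06-2X/6-31G(d)//B3LYP-D3(BJ)/def2-SVP in the gas phase. For the whole step it has a reaction energy in electronic energy between the separate, relaxed molecules of the two sides at M06-2X/6-31G(d)//B3LYP-D3(BJ)/def2-SVP in the gas phase that comes to -52.4 kcal/mol. Set against B3LYP-D3(BJ)/def2-SVP, M06-2X/6-31G(d)//B3LYP-D3(BJ)/def2-SVP raises the barrier, counted from the separated molecules, by 3.7 kcal/mol, both in electronic energy in the gas phase.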